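`F/[CH:9]=[CH:1]/[CH:3]=[CH2:8].COC(=O)[C:2](F)=[CH2:4]`

Put a hydroxymethyl group in place of the fluorine on C2 of the ester partner: what happens to the barrier of the ring closure, and what happens at the transition state?

A chemist planning this ring starts with the drawing. The diene is `[CH2:8]=[CH:3]/[CH:1]=[CH:9]/F`, with its fluorine on C9, and it stays the same in both reactions. The two partners are `[CH2:4]=[C:2](F)C(=O)OC` and `[CH2:4]=[C:2](CO)C(=O)OC`. Each has a bare methylene end at C4, and C2 carries the ester group and the varied group. Two bonds form: C8-C4 and C9-C2. The diene's C3-C1 rises to a double bond, while C8-C3, C1-C9 and C4-C2 each drop to a single bond. The products are the six-membered rings `COC(=O)[C@:2]1(F)[CH2:4][CH2:8][CH:3]=[CH:1][C@H:9]1F` and `COC(=O)[C@@:2]1(CO)[CH2:4][CH2:8][CH:3]=[CH:1][C@@H:9]1F`, in which C2 holds the ester group and the varied group, right beside C9 and its fluorine. The change therefore sits directly on an atom that gains a bond, and C4, the other end of the partner's double bond, is its neighbour.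

Three questions are open. Does the barrier move, and which way? Does the new bond at C2 sit at a different distance in the transition state? Does the bond at the neighbouring C4 respond?

Energies come next. Energies are given in electronic energy at ωB97M-V/def2-TZVP//B3LYP-D3(BJ)/def2-SVP in the gas phase, unless something else is named, and a barrier is counted from the separated molecules. For this pair, going from the fluoro member to the hydroxymethyl member lowers the barrier in electronic energy above the separated molecules at ωB97M-V/def2-TZVP//B3LYP-D3(BJ)/def2-SVP in the gas phase by 1.7 kcal/mol, from 18.7 kcal/mol to 17.0 kcal/mol.

Now for the transition states themselves. The bond orders are of Wiberg's kind, in the IAO basis, at B3LYP-D3(BJ)/def2-SVP. Both new bonds come up in one look: C9-C2 at the changed carbon, then C8-C4 at the methylene end. Start with the fluoro member, where the optimised structure has this pair of distances: C8-C4 at the transition state of the fluoro member, 2.08 Å, is shorter than C9-C2, 2.47 Å. As for progress, at the transition state of the fluoro member, C9-C2 is less advanced than C8-C4. Turning to the hydroxymethyl member, C9-C2 at the transition state of the hydroxymethyl member, 2.48 Å, is longer than C8-C4, 2.10 Å. Its bonds stand like this: at the transition state of the hydroxymethyl member, C8-C4 is further along than C9-C2.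

Set the two members next to each other, and the two members are about the same in the C8-C4 distance, the C9-C2 distance, the mean share of their change in bond order that the two forming bonds have made and the synchronicity, all at the transition state. On the position along the path, the transition state is early in both members.

Then comes the end of the step, the closed rings. The reaction energy in electronic energy between the separate, relaxed molecules of the two sides at ωB97M-V/def2-TZVP//B3LYP-D3(BJ)/def2-SVP in the gas phase for the fluoro member, -47.6 kcal/mol, and that for the hydroxymethyl member, -48.2 kcal/mol, are about the same.

The pair of barriers can be read a second way: the barrier in electronic energy above the separated molecules at B3LYP-D3(BJ)/def2-SVP in the gas phase for the fluoro member, 11.7 kcal/mol, is higher than that for the hydroxymethyl member, 10.0 kcal/mol.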